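`C[N:3]1[C:9](=[O:4])[C:7](=O)[C:5](Cl)=[C:1]1c1c(F)c(F)c(F)c(F)c1F>>C/[N:3]=[C:1](\c1c(F)c(F)c(F)c(F)c1F)[C:5](Cl)=[C:7]=O.[C-:9]#[O+:4]`

`C[N:3]1[C:9](=[O:4])[C:7](=O)[C:5](Cl)=[C:1]1c1cccc(Cl)c1>>C/[N:3]=[C:1](\c1cccc(Cl)c1)[C:5](Cl)=[C:7]=O.[C-:9]#[O+:4]`

The two reactions drawn here belong to one class: read from left to right, each is a loss of carbon monoxide from a pyrrole-2,3-dione to an imidoylketene.

The single change between the two structures is the aryl group on C1: pentafluorophenyl in the pentafluorophenyl member, 3-chlorophenyl in the 3-chlorophenyl member. The pentafluorophenyl ring carries fluorine on all five carbons left free; the 3-chlorophenyl ring carries one chlorine, meta to the carbon bonded to C1. The rest of the drawing is identical in both.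

Each reactant is a five-membered ring of one nitrogen and four carbons. Going round it: N3 bears a methyl group; C9 is a carbonyl carbon, doubly bonded to O4; C7 is the neighbouring carbonyl carbon; C5 bears a chlorine and is doubly bonded to C1; C1 is bonded back to N3.

Two bonds break, N3-C9 and C9-C7, and none forms. C9 leaves with O4 as carbon monoxide, and the ring opens. N3-C1 rises to a double bond, C7-C5 rises to a double bond, C9-O4 rises to a triple bond, and C5-C1 drops to a single bond.

The changed group sits on C1. C1 keeps its three neighbours and loses no bond; it is bonded to N3, an atom that loses a bond, and to C5, which loses none.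

The products are carbon monoxide and the imidoylketene, an open chain of N3, C1, C5 and C7 with the methyl group on N3, the chlorine on C5 and the remaining oxygen on C7, which is the ketene carbon.

The numbers compared are electronic energies in the gas phase; for either member a barrier is the height above the reactant at its lowest located minimum; both levels are asked on one set of geometries, optimised at B3LYP-D3(BJ)/def2-SVP; no lower barrier is named where the two lie within 1.0 kcal/mol.

The pentafluorophenyl member comes to a barrier of 48.2 kcal/mol at B3LYP-D3(BJ)/def2-SVP, the 3-chlorophenyl member to one of 50.4 kcal/mol; between the two lies a gap of 2.2 kcal/mol, the pentafluorophenyl member being the lower.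

At ωB97M-V/def2-TZVP one finds a barrier of 45.6 kcal/mol for the pentafluorophenyl member and of 47.4 kcal/mol for the 3-chlorophenyl member, a gap of 1.8 kcal/mol with the pentafluorophenyl member as the lower.

From B3LYP-D3(BJ)/def2-SVP to ωB97M-V/def2-TZVP the pentafluorophenyl member's barrier moves by -2.6 kcal/mol and the 3-chlorophenyl member's by -3.0 kcal/mol; with its sign, as the 3-chlorophenyl member's barrier less the pentafluorophenyl member's, the gap reads +2.2 kcal/mol and then +1.8 kcal/mol: a move of 0.4 kcal/mol.

Taking the counted pairs of the class together, 202 pairs of 139 reactions, the sizes of the moves have these medians: 2.7 kcal/mol for a barrier, 0.5 kcal/mol for a gap; for eight of ten gaps the move is 1.0 kcal/mol or less; 139 of the pairs have a gap that is called at B3LYP-D3(BJ)/def2-SVP: at ωB97M-V/def2-TZVP the order is kept in 118 of these, turned round in none and too close to call in 21; this pair is among those counted.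

Where a further pair of the class comes in, the gap at ωB97M-V/def2-TZVP is usually found within 1.0 kcal/mol of the gap at B3LYP-D3(BJ)/def2-SVP; the barriers themselves move at least twice as far: 2.7 kcal/mol in the median against 0.5 kcal/mol; these numbers leave aside how near either level comes to the truth.

Here the gap moves by 0.4 kcal/mol and so lies within the 1.0 kcal/mol that eight of ten keep; the pair's order holds: the pentafluorophenyl member has the lower barrier at B3LYP-D3(BJ)/def2-SVP and at ωB97M-V/def2-TZVP.

How often such an estimate holds was counted on some computed cases of the class; for further cases it may hold less often.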